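`CC(C)/[CH:2]=[S+:6]/[O-:4].c1coc([C:8]#[CH:1])c1>>CC(C)[C@H:2]1[S:6][O:4][C:8](c2ccco2)=[CH:1]1`

`CC(C)/[CH:2]=[S+:6]/[O-:4].FC(F)(F)[C:8]#[CH:1]>>CC(C)[C@H:2]1[S:6][O:4][C:8](C(F)(F)F)=[CH:1]1`

Taken from left to right as drawn, the one reaction is a 1,3-dipolar cycloaddition of a sulfine (a thiocarbonyl oxide) to an alkyne and so is the other.

The single change between the two structures is the group on C8: a 2-furyl group in the 2-furyl member, a trifluoromethyl group in the trifluoromethyl member. On the left-hand side of each reaction stand two molecules. One is the same sulfine in both members: its carbon C2 carries an isopropyl group and a hydrogen and is doubly bonded to S6, and S6 carries O4. S6 bears a positive formal charge and O4 a negative one. The other is a terminal alkyne, whose triple bond joins C1, which carries a hydrogen, to C8. On the right-hand side stands one neutral molecule, a ring of five atoms in the sequence C2, S6, O4, C8, C1. In both members the right-hand side has two bonds that the left-hand side lacks: C2-C1 and O4-C8. No connection between two atoms is gone: C2-S6 drops to a single bond, and C1-C8, a triple bond on the left, is a double bond on the right. The varied group sits directly on C8, one of the atoms whose bonds change, on both sides: on the left it is attached to the alkyne carbon, on the right to the ring carbon that holds the new bond to O4.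

The four numbers rest on the structures optimised at B3LYP-D3(BJ)/def2-SVP; the four reaction energies are electronic energies, computed for the gas phase; lower means further towards the negative; at 1.0 kcal/mol or less apart, two reaction energies are too close to call; both reaction energies are defined alike: the difference between the separate, relaxed molecules of the two sides, with the left-hand side subtracted. The 2-furyl member has a reaction energy of -68.0 kcal/mol at B3LYP-D3(BJ)/def2-SVP, the trifluoromethyl member one of -70.5 kcal/mol: a difference of 2.5 kcal/mol, and the trifluoromethyl member lies lower. For the reaction energy at ωB97M-V/def2-TZVP the calculation returns -55.5 kcal/mol for the 2-furyl member and -57.6 kcal/mol for the trifluoromethyl member: the trifluoromethyl member is lower in reaction energy by 2.1 kcal/mol. The trifluoromethyl member's reaction energy less the 2-furyl member's equals the energy of an exchange on paper, in which the trifluoromethyl member's reaction runs forwards and the 2-furyl member's backwards. The shifts from B3LYP-D3(BJ)/def2-SVP to ωB97M-V/def2-TZVP are +12.5 kcal/mol (the 2-furyl member) and +12.9 kcal/mol (the trifluoromethyl member); the difference was -2.5 kcal/mol and becomes -2.1 kcal/mol: a change of 0.4 kcal/mol. The count for this class covers 566 pairs built from 461 reactions: the median shift of a reaction energy is 11.6 kcal/mol in size, the median change of a difference 0.6 kcal/mol; eight in ten differences change by 1.8 kcal/mol or less; ranking is possible at B3LYP-D3(BJ)/def2-SVP for 435 pairs: at ωB97M-V/def2-TZVP the ranking comes out the same in 374, opposite in none, too close to call in 61; this pair was itself counted. Looking ahead to the next pair of this class, the difference at B3LYP-D3(BJ)/def2-SVP is kept as the estimate at ωB97M-V/def2-TZVP, with 1.8 kcal/mol either way covering eight cases out of ten; the lower member stays the lower in 374 of 435 pairs that can be ranked; the 0.6 kcal/mol of a difference compares with 11.6 kcal/mol for a reaction energy on its own: at least double; whether either level is right in itself, these counts do not say. This pair's own difference changes by 0.4 kcal/mol between the two settings, within the rule's 1.8 kcal/mol; the trifluoromethyl member stays the lower member, at B3LYP-D3(BJ)/def2-SVP and at ωB97M-V/def2-TZVP.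

How often such an estimate holds was counted on some computed cases of the class; for further cases it may hold less often.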